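Look at the board with me: on seeing `[N-:6]=[N+:1]=[O:5].COC[C:2](C)=[CH2:8]>>COC[C@:2]1(C)[N:6]=[N:1][O:5][CH2:8]1` the forecaster thought that this dipole would be a sluggish one. Let us hold that thought for a moment while you read the drawing yourself. The step drawn here, read from left to right, is a 1,3-dipolar cycloaddition of nitrous oxide to an alkene. Partner A is `[N-:6]=[N+:1]=[O:5]`, which bears N1, O5 and N6, and partner B is `[CH2:8]=[C:2](C)COC`, which bears C2 and C8. What do you see on the left? You see a chain of three atoms, N6, N1 and O5, with a formal minus charge on N6 and a formal plus charge on N1. And on the right? You see an alkene whose C2 carries a methyl group and a methoxymethyl group, while C8 is a bare methylene end. Which bonds must change? Two new bonds form, O5-C8 and N6-C2, and a ring of five atoms closes. C8-C2 drops to a single bond, and so does O5-N1. The formal charges are gone in the product, where C2 is a ring carbon that still bears its methyl and methoxymethyl groups.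

Now back to the forecaster. What worried it about the barrier? The forecaster reasoned that the two new bonds would come at the cost of a strong nitrogen-oxygen pi bond. It reasoned that the dipole would give up considerable stabilization as well. That cost should weigh on the barrier even with this alkene.

What about the two forming bonds at the transition state? The forecaster expected O5-C8, the bond to the bare methylene, to be the shorter of the two. It reasoned that N6-C2 would stay the longer because C2 was the more substituted end. Both forming bonds should still be long at that point. And where on the path should the transition state lie? The forecaster reasoned that a costly reorganization inside the dipole and a ring formation that releases energy would put it midway.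

Now open the calculation. Here the level is ωB97M-V/def2-TZVP//B3LYP-D3(BJ)/def2-SVP in the gas phase, energies are told in electronic energy and a barrier is measured from the complex of the two partners, save where something else is named. What does the ring closure deliver from end to end? The calculation gives a reaction energy of -8.3 kcal/mol at ωB97M-V/def2-TZVP//B3LYP-D3(BJ)/def2-SVP in the gas phase, in electronic energy, between the minima at the two ends of the path. The path has a single stage.

Then comes the climb itself. Which pairing of frontier orbitals should you look at? Here are both. The gap from the HOMO of partner A to the LUMO of partner B at B3LYP-D3(BJ)/def2-SVP, 9.6 eV, is larger than the gap from the HOMO of partner B to the LUMO of partner A at B3LYP-D3(BJ)/def2-SVP, 6.5 eV. What does the climb cost, part by part? The 35.2 kcal/mol of electronic energy to distort partner A, the 9.9 kcal/mol of electronic energy to distort partner B and the electronic interaction energy of -20.8 kcal/mol between them add up to the barrier of 24.3 kcal/mol in electronic energy above the separated molecules at B3LYP-D3(BJ)/def2-SVP in the gas phase. How high is the barrier, then? The calculation finds a barrier of 32.1 kcal/mol at ωB97M-V/def2-TZVP//B3LYP-D3(BJ)/def2-SVP in the gas phase, in electronic energy, above the complex of the two partners. The blind forecast of 28.0 kcal/mol for the barrier in electronic energy above the complex of the two partners at ωB97M-V/def2-TZVP//B3LYP-D3(BJ)/def2-SVP in the gas phase proved 4.1 kcal/mol too low.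

Now look at the transition state itself. Take the new carbon-oxygen bond. Start from the product end, with an O5-C8 distance of 1.44 Å at the product end of the path, and step back to the transition state, with an O5-C8 distance of 2.06 Å at the transition state. The forecast of 2.10 Å for O5-C8 proved 0.04 Å too long, which counts as a hit. Now take the new carbon-nitrogen bond. The product end has an N6-C2 distance of 1.49 Å at the product end of the path, and the transition state has an N6-C2 distance of 2.02 Å at the transition state. The forecast of 2.30 Å for N6-C2 proved 0.28 Å too long.

Lengths tell you one thing, and you also want a second measure of the same structure. For that second measure, by bond order is meant the Wiberg bond order in the IAO basis, by charge the IAO charge, at B3LYP-D3(BJ)/def2-SVP. The transition state carries an O5-C8 bond order of 0.35 at the transition state and an N6-C2 bond order of 0.41. Of the bonds already present in the partners, the same structure shows an O5-N1 bond order of 1.39, a C8-C2 bond order of 1.45 and an N6-N1 bond order of 2.09. Where does that leave the forming bonds on their way to the product? O5-C8 stands at 38% of its change in bond order, and N6-C2 stands at 44% of its change in bond order. The two forming bonds have made 41% of their change in bond order on average, with a synchronicity of 0.93 at the transition state. The blind forecast that the transition state would be central holds: the saddle point is central.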